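`C[C:5]1=[CH:3][CH:4]=[CH:9]C1.C[N:8]=[O:7]>>C[C@:5]12C[C@H:9]([CH:4]=[CH:3]1)[N:8](C)[O:7]2`

`CO[C:5]1=[CH:3][CH:4]=[CH:9]C1.C[N:8]=[O:7]>>CO[C@:5]12C[C@H:9]([CH:4]=[CH:3]1)[N:8](C)[O:7]2`

As drawn, from left to right, either reaction is a hetero-Diels-Alder reaction of a diene with a heterodienophile.

The single change between the two structures is the group on C5: a methyl group in the methyl member, a methoxy group in the methoxy member. Everything else in the two drawings is identical. Each diene is a cyclopentadiene, a five-membered carbon ring: C5 is double-bonded to C3, C3 singly bonded to C4, C4 double-bonded to C9, and an unlabelled methylene links C9 back to C5. The partner in both members is nitrosomethane, with a methyl group on N8 and a double bond between N8 and O7. Two bonds form: C9-N8 and C5-O7. No bond breaks outright. C3-C5 drops to a single bond, C9-C4 drops to a single bond, N8-O7 drops to a single bond, and C4-C3 rises to a double bond. The varied group sits directly on a reacting atom: C5 is the diene end that gains the bond to oxygen. Each product is a bridged bicycle: a six-membered ring of C5, O7, N8, C9, C4 and C3, spanned by the methylene between C5 and C9. C5 now carries O7 and the varied group, and N8 keeps its methyl group.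

Each structure is the one optimised at B3LYP-D3(BJ)/def2-SVP, whatever the level of its energy; which barrier is the lower is said only for gaps over 1.0 kcal/mol; the barriers are given in electronic energy, in the gas phase; the two barriers have the same kind of zero: the separated molecules.

For the methyl member the barrier at B3LYP-D3(BJ)/def2-SVP is 11.3 kcal/mol, for the methoxy member it is 10.3 kcal/mol: the two lie 1.0 kcal/mol apart, too close to call.

At B3LYP-D3(BJ)/def2-TZVP, the methyl member has a barrier of 15.1 kcal/mol and the methoxy member one of 13.9 kcal/mol, a gap of 1.2 kcal/mol with the methoxy member as the lower.

Between B3LYP-D3(BJ)/def2-SVP and B3LYP-D3(BJ)/def2-TZVP the two barriers move by +3.8 kcal/mol (the methyl member) and +3.6 kcal/mol (the methoxy member); with its sign, as the methoxy member's barrier less the methyl member's, the gap reads -1.0 kcal/mol and then -1.2 kcal/mol: a move of 0.2 kcal/mol.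

Taking the counted pairs of the class together, 509 pairs of 516 reactions, a single barrier moves by a median of 3.8 kcal/mol, the gap of a pair by a median of 0.3 kcal/mol, signs left aside; eight of ten gaps stay within 0.9 kcal/mol; 357 of the pairs have a gap that is called at B3LYP-D3(BJ)/def2-SVP: at B3LYP-D3(BJ)/def2-TZVP the order is kept in 334 of these, turned round in 1 and too close to call in 22; this pair is one of those counted.

For a further pair of this class, the estimate of the gap at B3LYP-D3(BJ)/def2-TZVP is the gap at B3LYP-D3(BJ)/def2-SVP, to within 0.9 kcal/mol in eight cases of ten; against a gap's 0.3 kcal/mol, a barrier's own median move is 3.8 kcal/mol: twice as much or more; the 0.9 kcal/mol comes from the spread of the gaps' moves and says nothing of the error of either level.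

This pair's own move of the gap, 0.2 kcal/mol, lies within the 0.9 kcal/mol that covers eight cases of ten; too close to call at B3LYP-D3(BJ)/def2-SVP, the pair's order is called at B3LYP-D3(BJ)/def2-TZVP: the methoxy member has the lower barrier.

How often such an estimate holds was counted on some computed cases of the class; for further cases it may hold less often.

Each member's transition state is the exo one; the endo paths are not compared here.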